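The case begins with what the drawn structures show. The reactant `[H]/N=[C:2]1\O[CH:4]=[C:5](N)[C:1]1=C` is a five-membered ring that holds one oxygen atom. C2 carries an exocyclic imine group and is bonded to the ring oxygen and to C1. C1 bears an exocyclic methylene group. C5 carries an amino group and is joined to both C1 and C4. C4 holds one hydrogen atom and is bonded to the ring oxygen on its other side. In the product `[H]/N=[C:2]1\O[CH:4]1[C:5](N)=[C:1]=C` the oxygen atom, C2 and C4 make up a three-membered ring. The imine group is still on C2, and C4 now carries an open chain made of C5, C1 and the former methylene carbon.

Reading one drawing against the other gives the bond changes. C2-C4 forms. C2-C1 breaks. C5-C1 rises to a double bond, and C5-C4 drops to a single bond. C2 thus passes from C1 to C4, while C1 ends as the middle carbon of two cumulated double bonds. At the saddle point the reacting atoms C1, C2, C4 and C5 form a ring of four atoms.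

Two questions are open for a review of this case. How high is the barrier of such a ring contraction? By how much does the number differ from one level of theory to the next, when each further level is a single point on the same set of optimised structures?

The convention comes before any energy: barriers are counted from the minimum at the reactant end of the path; unless something else is named they are given in electronic energy, in the gas phase, at B3LYP-D3(BJ)/def2-SVP. For the barrier itself, keeping the structures of the saddle point and of the minima on both sides as B3LYP-D3(BJ)/def2-SVP gave them, the barrier in electronic energy above the minimum at the reactant end of the path in the gas phase is 92.2 kcal/mol at B3LYP-D3(BJ)/def2-SVP, 91.3 kcal/mol at B3LYP/def2-SVP and 91.9 kcal/mol at ωB97M-V/def2-TZVP.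

The reaction energies are a separate matter. The geometry's own level yields a reaction energy of 52.5 kcal/mol in electronic energy between the minima at the two ends of the path at B3LYP-D3(BJ)/def2-SVP in the gas phase. The calculation with the dispersion term left out has a reaction energy of 50.9 kcal/mol in electronic energy between the minima at the two ends of the path at B3LYP/def2-SVP//B3LYP-D3(BJ)/def2-SVP in the gas phase. The third level returns a reaction energy of 48.8 kcal/mol in electronic energy between the minima at the two ends of the path at ωB97M-V/def2-TZVP//B3LYP-D3(BJ)/def2-SVP in the gas phase.

What remains are the shifts of the barrier, taken in the same order of levels. As to the dispersion term, at B3LYP-D3(BJ)/def2-SVP, in electronic energy, the D3(BJ) dispersion term moves the barrier, counted from the minimum at the reactant end of the path, by 0.9 kcal/mol, which counts as about the same. For the last level, set against B3LYP-D3(BJ)/def2-SVP, ωB97M-V/def2-TZVP//B3LYP-D3(BJ)/def2-SVP moves the barrier, counted from the minimum at the reactant end of the path, by 0.3 kcal/mol, which counts as about the same, both in electronic energy in the gas phase.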